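`[H]/N=[C:9]1/[C:2](=O)[NH:4][CH2:7]1`

A ring of four reacting atoms at the saddle point, C2, N4, C7 and C9, carries the bond changes of this reaction: `[H]/N=[C:9]1/[C:2](=O)[NH:4][CH2:7]1>>[NH:4]=[CH2:7].N=[C:9]=[C:2]=O`. A class here gathers steps in which the same bonds change; in this step a carbon-carbon bond breaks, a carbon-nitrogen bond breaks, a carbon-carbon single bond becomes a double bond and a carbon-nitrogen single bond becomes a double bond; its fellow members are steps that start from one molecule, from two public data sets, recomputed here. In the steps of one class the same bonds change and the same ones share an atom; the members have at most 9 non-hydrogen atoms.

The reactant, `[H]/N=[C:9]1/[C:2](=O)[NH:4][CH2:7]1`, is one molecule drawn with a four-membered ring, in which C9 is bonded to C2 and C7, and N4 is bonded to C2 and C7. C2 is a carbonyl carbon with its oxygen outside the ring, and its bond to N4 makes an amide unit of the ring. N4 bears one hydrogen, and C7 is a methylene carbon. C9 carries an imine nitrogen outside the ring, and that nitrogen bears one hydrogen. The two bonds that break, C7-C9 and N4-C2, stand on opposite sides of the ring and share no atom, so the ring opens into two fragments, one with C2 and C9, the other with N4 and C7. One product is `[NH:4]=[CH2:7]`: C7-N4 rises to a double bond, with one hydrogen now on N4 and two on C7. The other product is the open chain `N=[C:9]=[C:2]=O`: C2-C9 rises to a double bond, with C9 now doubly bonded to its nitrogen as well and C2 doubly bonded to its oxygen as well.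

One level throughout, B3LYP-D3(BJ)/def2-SVP, geometries and harmonic frequencies included; 298.15 K, an ideal gas at 1 atm; in this class one molecule passes through the saddle point; each barrier is taken from the minimum at the reactant end of the path. The Gibbs free energy of activation is the electronic barrier plus the changes in zero-point energy and thermal enthalpy, plus the entropy term, which is minus the temperature times the change in entropy. -4.6 kcal/mol: that is the correction of this step, whose barrier is 70.8 kcal/mol in electronic energy and 66.2 kcal/mol in free energy. Taken alone the entropy term amounts to -1.5 kcal/mol; with one molecule, translation is kept and rotation nearly so, and what changes is vibration. 77 steps of the class are counted: their median correction is -3.5 kcal/mol, and four of five run from -4.7 kcal/mol to -2.2 kcal/mol; this step's correction lies inside that range. On a further step of the class take 3.5 kcal/mol off the electronic barrier and keep a margin of 1.3 kcal/mol: that held in at least four of five counted steps. What the median correction gives here, 67.3 kcal/mol, misses the computed 66.2 kcal/mol by 1.1 kcal/mol: inside the margin.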